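`CC1(C)C[C@H:9]2[N:7]=[N:1][C@:6]1(C)[N:3]=[N:4]2>>CC1(C)C[CH:9]=[N:7][N:1]=[C:6]1C.[N:4]#[N:3]`

`COC[C@@]1(C)C[C@@H:9]2[N:7]=[N:1][C@@:6]1(C)[N:3]=[N:4]2>>COC[C@@]1(C)C[CH:9]=[N:7][N:1]=[C:6]1C.[N:4]#[N:3]`

Taken from left to right as drawn, each of the two reactions is a retro-Diels-Alder loss of dinitrogen from the bridged adduct of an azine and an alkene or allene.

The methyl member and the methoxymethyl member share one layout: a single molecule on the left-hand side and two molecules on the right-hand side. The left-hand molecule is a bicycle in which C6 and C9 are linked by three bridges of two atoms each. Two bridges are the nitrogen pairs N7-N1 and N3-N4, each drawn with a double bond. The third bridge is a quaternary carbon bonded to C6, then a methylene bonded to C9. The right-hand side holds dinitrogen and a six-membered ring with two neighbouring nitrogens.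

Between the two sides, C6-N3 and N4-C9 break, and N3-N4 rises to a triple bond as the dinitrogen. In the ring, N7-N1 drops to a single bond, while C6-N1 and C9-N7 rise to double bonds. No bond joins atoms on the right-hand side that were unbonded on the left.

One group differs. The quaternary carbon bears two methyl groups in the methyl member, and one methyl and one methoxymethyl group in the methoxymethyl member. On each side, the changed group therefore sits on the carbon next to C6, with the methylene between that carbon and C9.

Lower means further towards the negative; at 1.0 kcal/mol or less apart, two reaction energies are too close to call; in the solvent model no structure is relaxed again: reactants and products stand as optimised in the gas phase; the four reaction energies are electronic energies, computed at B3LYP-D3(BJ)/def2-SVP; both reaction energies are defined alike: the difference between the separate, relaxed molecules of the two sides, with the left-hand side subtracted.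

Taken in the gas phase, the reaction energy is -32.6 kcal/mol in the methyl member's case and -33.5 kcal/mol in the methoxymethyl member's: a difference of 0.9 kcal/mol, too close to call.

In a conductor-like polarizable continuum model of acetonitrile the methyl member shows a reaction energy of -33.4 kcal/mol, the methoxymethyl member one of -34.9 kcal/mol: the methoxymethyl member is lower in reaction energy by 1.5 kcal/mol.

The methoxymethyl member's reaction energy less the methyl member's equals the energy of an exchange on paper, in which the methoxymethyl member's reaction runs forwards and the methyl member's backwards.

Between the gas phase and the conductor-like model of acetonitrile the shifts in reaction energy are -0.8 kcal/mol for the methyl member, -1.4 kcal/mol for the methoxymethyl member; the difference between the two changes by 0.6 kcal/mol, from -0.9 kcal/mol to -1.5 kcal/mol.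

In this class, where 416 pairs of 385 reactions are counted, one reaction energy shifts by 2.4 kcal/mol and a pair's difference by 0.3 kcal/mol (median sizes); in eight pairs out of ten the difference changes by 0.7 kcal/mol at most; of 191 pairs with a lower member in the gas phase, that member is still the lower in the conductor-like model of acetonitrile in 157, the other one in none, and the call is too close in 34; this pair was itself counted for the class.

On a further pair from this class, take the difference in the conductor-like model of acetonitrile to be its value in the gas phase: within 0.7 kcal/mol of that value eight times out of ten; of the 191 ranked pairs the ranking survives in 157; for a single reaction energy the median shift is 2.4 kcal/mol: at least twice a difference's 0.3 kcal/mol; what is measured is the change of medium, not the error of the continuum model.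

For this pair the rule is off by 0.6 kcal/mol, a miss within the 0.7 kcal/mol that covers eight pairs in ten; the call is too close in the gas phase; in the conductor-like model of acetonitrile the lower reaction energy belongs to the methoxymethyl member.

How often such an estimate holds was counted on some computed cases of the class; for further cases it may hold less often.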